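Bonds to make and break in `CC(C)(C)Oc1cc[c:2](-[c:8]2[n:7][o:9][c:4](=O)[o:6]2)cn1>>CC(C)(C)Oc1cc[c:2]([N:7]=[C:8]=[O:6])cn1.O=[C:4]=[O:9]`: C2-N7 forms, and C2-C8, N7-O9 and C4-O6 break. The reactant is a pyridine that carries a five-membered heterocycle on one ring carbon. That small ring holds two oxygens, one nitrogen and two carbons, and one of the carbons bears a carbonyl oxygen outside the ring. Going round it: C8 is joined to N7, N7 to O9, O9 to C4, C4 to O6, and O6 back to C8. C4 is the carbonyl carbon, sitting between the two ring oxygens. C8 sits between N7 and O6, and its third partner is C2, the pyridine carbon. Both ring neighbours of C2 are carbons bearing hydrogen, and one of them is joined to the pyridine nitrogen. A tert-butoxy group stands on the ring carbon para to C2, which is also bonded to the pyridine nitrogen. One product is an aryl isocyanate: N7 is now the nitrogen on the pyridine, C8 stands between N7 and O6, and C8-O6 rises to a double bond. The other product is carbon dioxide, built from C4, O9 and the carbonyl oxygen, and O9-C4 rises to a double bond. 50 reactions that we have computed ourselves make up a card (the numbers of one class's reactions, counted together) of this reaction's class: each is, as drawn, a loss of carbon dioxide from a dioxazolone to an isocyanate (the Lossen type); they all start from a 1,4,2-dioxazol-5-one whose position 3 bears a pyridin-3-yl ring with a group at its own position 6. The setting: electronic energy, ωB97M-V/def2-TZVP//B3LYP-D3(BJ)/def2-SVP, the gas phase; a barrier is measured from the minimum at the reactant end of the path. With 44.5 kcal/mol as their median, eight of ten of the card's barriers fall between 44.1 kcal/mol and 45.0 kcal/mol. The card checks itself: one member is left out and estimated by the median of the rest, and so each in turn; the mean miss is 0.3 kcal/mol, and for 100% of the members the estimate comes within two kcal/mol. Without this reaction in the count the card's median, its estimate, is 44.5 kcal/mol. For this reaction the calculation gives a barrier of 43.8 kcal/mol. This reaction's barrier falls under the lower end of the span of eight of ten of the card's barriers. The estimate stands 0.7 kcal/mol too high, which is larger than the 0.3 kcal/mol that the card errs by on the mean. At the saddle point, for C2-N7 eight of ten of the card's reactions have 2.13 Å to 2.16 Å, the card estimates 2.15 Å, and the calculation gives 2.13 Å; for C2-C8 eight of ten of the card's reactions have 1.52 Å to 1.53 Å, the card estimates 1.52 Å, and the calculation gives 1.51 Å; for N7-O9 eight of ten of the card's reactions have 1.91 Å to 1.95 Å, the card estimates 1.93 Å, and the calculation gives 1.95 Å; for C4-O6 eight of ten of the card's reactions have 2.06 Å to 2.20 Å, the card estimates 2.14 Å, and the calculation gives 2.05 Å.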